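The question is how high the barrier of the following step lies and what that number depends on: `C/[C:6](=[CH:9]/[C:4](C(F)(F)F)=[O:1])[O:2][C:8](=O)c1cccc(Cl)c1>>C[C:6](/[CH:9]=[C:4](/C(F)(F)F)[O:1][C:8](=O)c1cccc(Cl)c1)=[O:2]`. As drawn, C6 carries a methyl group and the ester oxygen O2, and it is double-bonded to C9, which bears a hydrogen. C9 is joined to C4, which carries the trifluoromethyl group and the ketone oxygen O1. C8 is the ester carbonyl carbon, attached to O2 and to a chlorine-bearing benzene ring.

As drawn, from left to right, this step is a 1,5-shift of an acyl group between the two oxygens of an enol ester of a 1,3-dicarbonyl compound.

The O1-C8 bond forms and the O2-C8 bond breaks. C4-C9 and C6-O2 each rise to a double bond, while O1-C4 and C9-C6 each drop to a single bond.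

The forecaster reasoned that O1 would be a poor nucleophile because the trifluoromethyl group would drain electron density from C4 and O1. Relative to a plain diketone, that should raise the barrier. Delivery of O1 within the same molecule should temper that penalty, and the migrating fragment should keep its conjugation throughout. For the overall change, the forecaster judged the trifluoromethyl ketone of the reactant to be an unfavorable carbonyl. It reasoned that the methyl ketone of the product would be more comfortable. The trifluoromethyl group should also tolerate an enol carbon carrying the ester oxygen more easily, so the shift should release energy on balance.

Turning to energies, what follows is electronic energy at ωB97M-V/def2-TZVP on geometries from B3LYP-D3(BJ)/def2-SVP in the gas phase wherever nothing else is named, with each barrier counted from the reactant at its lowest located minimum. For the saddle point, the calculation gives a 17.8 kcal/mol barrier in electronic energy above the reactant at its lowest located minimum at ωB97M-V/def2-TZVP//B3LYP-D3(BJ)/def2-SVP in the gas phase. The blind forecast of 26.0 kcal/mol for the barrier in electronic energy above the reactant at its lowest located minimum at ωB97M-V/def2-TZVP//B3LYP-D3(BJ)/def2-SVP in the gas phase was 8.2 kcal/mol too high.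

Zero-point energy is the next term to include, and with it the step shows a 16.8 kcal/mol barrier in electronic energy with zero-point energy above the reactant at its lowest located minimum at ωB97M-V/def2-TZVP//B3LYP-D3(BJ)/def2-SVP in the gas phase. Enthalpy comes next, with a 16.5 kcal/mol barrier in enthalpy above the reactant at its lowest located minimum at ωB97M-V/def2-TZVP//B3LYP-D3(BJ)/def2-SVP in the gas phase. Free energy then enters as a 17.9 kcal/mol barrier in free energy (harmonic, 1 atm) above the reactant at its lowest located minimum at ωB97M-V/def2-TZVP//B3LYP-D3(BJ)/def2-SVP in the gas phase. Treating the low modes after Grimme yields a 17.6 kcal/mol barrier in free energy (low modes after Grimme, 1 atm) above the reactant at its lowest located minimum at ωB97M-V/def2-TZVP//B3LYP-D3(BJ)/def2-SVP in the gas phase.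

The standard state of a free energy names the reference at which each species is counted: a fixed pressure for a gas, a fixed concentration for a dissolved species. On the molar standard state, the harmonic treatment has a 17.9 kcal/mol barrier in free energy (harmonic, 1 M) above the reactant at its lowest located minimum at ωB97M-V/def2-TZVP//B3LYP-D3(BJ)/def2-SVP in the gas phase. With the low modes after Grimme on that standard state, the computed value is a 17.6 kcal/mol barrier in free energy (low modes after Grimme, 1 M) above the reactant at its lowest located minimum at ωB97M-V/def2-TZVP//B3LYP-D3(BJ)/def2-SVP in the gas phase.

The starting point of the count is the remaining choice. Counted from the minimum at the reactant end of the path, the step has a 17.8 kcal/mol barrier in electronic energy above the minimum at the reactant end of the path at ωB97M-V/def2-TZVP//B3LYP-D3(BJ)/def2-SVP in the gas phase.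

What remains is where the step leads. The path ends with a reaction energy of 0.1 kcal/mol in electronic energy between the minima at the two ends of the path at ωB97M-V/def2-TZVP//B3LYP-D3(BJ)/def2-SVP in the gas phase. The separate molecules show a reaction energy of 0.1 kcal/mol in electronic energy between the separate, relaxed molecules of the two sides at ωB97M-V/def2-TZVP//B3LYP-D3(BJ)/def2-SVP in the gas phase. The geometry method gives a reaction energy of 0.3 kcal/mol in electronic energy between the minima at the two ends of the path at B3LYP-D3(BJ)/def2-SVP in the gas phase. The blind forecast of -3.0 kcal/mol for the reaction energy in electronic energy between the separate, relaxed molecules of the two sides at ωB97M-V/def2-TZVP//B3LYP-D3(BJ)/def2-SVP in the gas phase was 3.1 kcal/mol too low.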